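`CCC[C:5](=[CH2:9])[CH2:8][O:7][S@:2](C)=O`

A: The ring in which the bonds change has five atoms, S2, O7, C8, C5 and C9, and the step as drawn is `CCC[C:5](=[CH2:9])[CH2:8][O:7][S@:2](C)=O>>CCC[C:5]([CH2:9][S@@:2](C)(=O)=[O:7])=[CH2:8]`.

A: The step drawn here, read from left to right, is a [2,3] rearrangement of an allyl sulfinate to an allyl sulfone.

B: What must change around that ring?

A: C9-S2 forms and C8-O7 breaks. C5-C8 rises to a double bond, C9-C5 drops to a single bond, and O7-S2 gains double-bond character.

B: How high is the saddle point, and which kind of energy and which zero give "the barrier"?

A: Energies are given in electronic energy at ωB97M-V/def2-TZVP//B3LYP-D3(BJ)/def2-SVP in the gas phase, unless something else is named, and a barrier is counted from the reactant at its lowest located minimum. For this step the calculation gives a barrier in electronic energy above the reactant at its lowest located minimum at ωB97M-V/def2-TZVP//B3LYP-D3(BJ)/def2-SVP in the gas phase that comes to 38.2 kcal/mol.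

B: What of the zero-point term?

A: That kind of energy brings a barrier in electronic energy with zero-point energy above the reactant at its lowest located minimum at ωB97M-V/def2-TZVP//B3LYP-D3(BJ)/def2-SVP in the gas phase that comes to 36.8 kcal/mol.

B: And enthalpy?

A: The saddle point then carries a barrier in enthalpy above the reactant at its lowest located minimum at ωB97M-V/def2-TZVP//B3LYP-D3(BJ)/def2-SVP in the gas phase that comes to 36.6 kcal/mol.

B: Free energy?

A: The calculation has a barrier in free energy (harmonic, 1 atm) above the reactant at its lowest located minimum at ωB97M-V/def2-TZVP//B3LYP-D3(BJ)/def2-SVP in the gas phase that comes to 37.0 kcal/mol, and beside it stands a barrier in free energy (low modes after Grimme, 1 atm) above the reactant at its lowest located minimum at ωB97M-V/def2-TZVP//B3LYP-D3(BJ)/def2-SVP in the gas phase that comes to 36.9 kcal/mol.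

B: What does the standard state change?

A: The standard state of a free energy for a dissolved species is the reference concentration at which that species is taken. On that footing the step carries a barrier in free energy (harmonic, 1 M) above the reactant at its lowest located minimum at ωB97M-V/def2-TZVP//B3LYP-D3(BJ)/def2-SVP in the gas phase that comes to 37.0 kcal/mol, and beside it stands a barrier in free energy (low modes after Grimme, 1 M) above the reactant at its lowest located minimum at ωB97M-V/def2-TZVP//B3LYP-D3(BJ)/def2-SVP in the gas phase that comes to 36.9 kcal/mol.

B: From where is all this counted?

A: So far from the reactant at its lowest located minimum. The minimum at the reactant end of the path is a starting point of its own, and from it the step shows a barrier in electronic energy above the minimum at the reactant end of the path at ωB97M-V/def2-TZVP//B3LYP-D3(BJ)/def2-SVP in the gas phase that comes to 38.2 kcal/mol.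

B: Where does the step lead?

A: The path has a reaction energy of 5.4 kcal/mol in electronic energy between the minima at the two ends of the path at B3LYP-D3(BJ)/def2-SVP in the gas phase. The step has a reaction energy of -9.4 kcal/mol in electronic energy between the minima at the two ends of the path at ωB97M-V/def2-TZVP//B3LYP-D3(BJ)/def2-SVP in the gas phase.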